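`C=C[N:4]=[N+:8]=[N-:6].C[C:1](C)=[CH:2]C=O>>C=C[N:4]1[N:8]=[N:6][C@H:2](C=O)[C:1]1(C)C`

`C=C[N:4]=[N+:8]=[N-:6].CC(=O)O[CH:2]=[C:1](C)C>>C=C[N:4]1[N:8]=[N:6][C@H:2](OC(C)=O)[C:1]1(C)C`

As drawn, from left to right, either reaction is a 1,3-dipolar cycloaddition of an azide to an alkene.

The single change between the two structures is the group on C2: a formyl group in the formyl member, an acetoxy group in the acetoxy member. The formyl group is attached to C2 through its carbonyl carbon, and the acetoxy group through its single-bonded oxygen. C2 is itself a reacting atom, one that gains a bond. The azide partner is vinyl azide in both members, with the vinyl group on N4 and the chain running N4, N8, N6. The alkene partner has a double bond between C1 and C2. C1 carries two methyl groups, and C2 carries one hydrogen and the group that varies. Two bonds form in each reaction, N4-C1 and N6-C2. As drawn, C1-C2 drops to a single bond, and N4-N8 drops to a single bond. The varied group keeps its bond to C2 throughout. Each product is a triazoline, a five-membered ring of N4, N8, N6, C2 and C1, with a double bond between N8 and N6. Its vinyl group stays on N4, its two methyl groups stay on C1, and C2 is a stereocentre that bears hydrogen and either the formyl or the acetoxy group.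

For either member a barrier is the height above the separated molecules; gaps of 1.0 kcal/mol or less are left uncalled; all barriers here are electronic energies from one level, B3LYP-D3(BJ)/def2-SVP; no structure is optimised anew in the solvent model: the geometries are the gas-phase ones. The formyl member comes to a barrier of 12.9 kcal/mol in the gas phase, the acetoxy member to one of 15.7 kcal/mol: the two lie 2.8 kcal/mol apart, and the formyl member has the lower barrier. In a conductor-like polarizable continuum model of toluene the barrier is 13.3 kcal/mol for the formyl member and 15.9 kcal/mol for the acetoxy member: the formyl member has the lower barrier, by 2.6 kcal/mol. Going from the gas phase to the conductor-like model of toluene, the barrier of the formyl member moves by +0.4 kcal/mol, that of the acetoxy member by +0.2 kcal/mol; the acetoxy member's barrier less the formyl member's makes a gap of +2.8 kcal/mol before the change and of +2.6 kcal/mol after, a move of 0.2 kcal/mol. For the 490 pairs counted in this class, which 505 reactions make up, the same change of medium moves a barrier by 0.8 kcal/mol in the median and a pair's gap by 0.3 kcal/mol, sizes without sign; eight of ten gaps move by 0.6 kcal/mol or less; 278 of the pairs have a gap that is called in the gas phase: in the conductor-like model of toluene the order is kept in 253 of these, turned round in none and too close to call in 25; this pair is one of those counted. For a further pair of this class, the estimate of the gap in the conductor-like model of toluene is the gap in the gas phase, to within 0.6 kcal/mol in eight cases of ten; against a gap's 0.3 kcal/mol, a barrier's own median move is 0.8 kcal/mol: twice as much or more; what is counted is what the change of medium does to a pair's gap, not the error of the continuum model. This pair's gap moves by 0.2 kcal/mol, within the allowance of 0.6 kcal/mol; the order of the two holds, with the formyl member the lower in the gas phase as in the conductor-like model of toluene.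

How often such an estimate holds was counted on some computed cases of the class; for further cases it may hold less often.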